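A: In `CO[C:8](=[O:9])[N-:1][N+:7]#[C:3]c1cccc(C(F)(F)F)c1>>CO[c:8]1[o:9][c:3](-c2cccc(C(F)(F)F)c2)[n:7][n:1]1` the one bond to make is C3-O9, and no bond drawn on the left has to break.

B: What else differs between the two sides?

A: C3-N7 is drawn triple on the left, C8-O9 double and N1-C8 single; on the right each of them is a ring bond. The left side also carries formal charges, minus on N1 and plus on N7, and the right side carries none.

B: And the substituents?

A: The methoxy group stays on C8, and the aryl ring with its trifluoromethyl group stays on C3. The new ring has five members. As drawn, from left to right, this step is a ring closure of an N-acyl nitrile imine to a 1,3,4-oxadiazole. The ring closes through the carbonyl oxygen of the alkoxycarbonyl group on nitrogen, not through that group's alkoxy oxygen.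

B: Then what is open? How high is the saddle point on the way to that ring, where does the count start, and how far does the number move from one level to another?

A: Let us fix the terms: the level is ωB97M-V/def2-TZVP//B3LYP-D3(BJ)/def2-SVP in the gas phase and the energies are given in electronic energy, unless something else is named; a barrier is counted from the reactant at its lowest located minimum. For this closure the calculation finds a barrier of 6.4 kcal/mol at ωB97M-V/def2-TZVP//B3LYP-D3(BJ)/def2-SVP in the gas phase, in electronic energy, above the reactant at its lowest located minimum.

B: Does the path offer another place to start the count?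

A: Its reactant end is a starting point of its own, with a barrier of 7.0 kcal/mol at ωB97M-V/def2-TZVP//B3LYP-D3(BJ)/def2-SVP in the gas phase, in electronic energy, above the minimum at the reactant end of the path.

B: Now keep the geometries and change the level. What comes out?

A: The barrier in electronic energy above the reactant at its lowest located minimum in the gas phase, always with the saddle point and the minima on both sides as optimised at B3LYP-D3(BJ)/def2-SVP, comes to 9.2 kcal/mol at B3LYP-D3(BJ)/def2-SVP, 8.6 kcal/mol at B3LYP/6-31G(d), 8.9 kcal/mol at B3LYP-D3(BJ)/def2-TZVP, 9.8 kcal/mol at M06-2X/6-311+G(d,p) and 6.4 kcal/mol at ωB97M-V/def2-TZVP.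

B: And each one set against the level of the geometries?

A: In electronic energy in the gas phase, the change from B3LYP-D3(BJ)/def2-SVP to B3LYP/6-31G(d)//B3LYP-D3(BJ)/def2-SVP moves the barrier, counted from the reactant at its lowest located minimum, by 0.6 kcal/mol, which counts as about the same.

B: The next one?

A: In electronic energy in the gas phase, the change from B3LYP-D3(BJ)/def2-SVP to B3LYP-D3(BJ)/def2-TZVP//B3LYP-D3(BJ)/def2-SVP moves the barrier, counted from the reactant at its lowest located minimum, by 0.3 kcal/mol, which counts as about the same.

B: And the remaining comparison?

A: In electronic energy in the gas phase, the change from B3LYP-D3(BJ)/def2-SVP to M06-2X/6-311+G(d,p)//B3LYP-D3(BJ)/def2-SVP moves the barrier, counted from the reactant at its lowest located minimum, by 0.6 kcal/mol, which counts as about the same.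

B: Where does the step lead, once the ring has closed?

A: The step has a -34.3 kcal/mol reaction energy at ωB97M-V/def2-TZVP//B3LYP-D3(BJ)/def2-SVP in the gas phase, in electronic energy, between the minima at the two ends of the path. The path also has a -25.1 kcal/mol reaction energy at B3LYP-D3(BJ)/def2-SVP in the gas phase, in electronic energy, between the minima at the two ends of the path.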